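`COC(=O)C[C:6]#[N+:1][S-:2].c1coc([C:5]#[CH:3])c1>>COC(=O)C[c:6]1[n:1][s:2][c:5](-c2ccco2)[cH:3]1`

`Clc1ccc([C:6]#[N+:1][S-:2])cc1.c1coc([C:5]#[CH:3])c1>>Clc1ccc(-[c:6]2[n:1][s:2][c:5](-c3ccco3)[cH:3]2)cc1`

Read from left to right, both reactions drawn here are of one class: each is a 1,3-dipolar cycloaddition of a nitrile sulfide to an alkyne.

The single change between the two structures is the group on C6. In the (methoxycarbonyl)methyl member that group is a methylene carrying a methyl ester; in the 4-chlorophenyl member it is a benzene ring with chlorine para to the point of attachment. Either way the group is bonded straight to C6, and C6 is itself a reacting atom, one that takes on a new bond.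

Everything else in the drawing is the same for both members. The reactant carrying the group is a nitrile sulfide: C6 is triple-bonded to N1, N1 carries a formal positive charge, and S2, bonded to N1, carries a formal negative charge. The other reactant is a terminal alkyne on a furan ring: C3 bears the hydrogen, and C5 is bonded to the furan at the carbon next to the ring oxygen.

Two bonds form: C6-C3 and S2-C5. As drawn, no bond breaks. C6-N1 and C3-C5 start as triple bonds and end as bonds inside the new ring, which runs C6, N1, S2, C5, C3 and back to C6.

Each product is an isothiazole, a ring of five atoms with nitrogen and sulfur side by side. The furan ring stands on C5, unchanged as drawn, the hydrogen stays on C3, and the varied group stays on C6.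

The two barriers have one kind of zero: the separated molecules; both levels are asked on one set of geometries, optimised at B3LYP-D3(BJ)/def2-SVP; the kind of energy and the medium stay the same throughout: electronic energy, in the gas phase; gaps of 1.0 kcal/mol or less are left uncalled.

The barriers at B3LYP/def2-SVP are 11.4 kcal/mol for the (methoxycarbonyl)methyl member and 13.4 kcal/mol for the 4-chlorophenyl member; between the two lies a gap of 2.0 kcal/mol, the (methoxycarbonyl)methyl member being the lower.

The (methoxycarbonyl)methyl member's barrier stands at 4.2 kcal/mol and the 4-chlorophenyl member's at 6.1 kcal/mol at B3LYP-D3(BJ)/def2-SVP, a gap of 1.9 kcal/mol with the (methoxycarbonyl)methyl member as the lower.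

The barriers move by -7.2 kcal/mol for the (methoxycarbonyl)methyl member and by -7.3 kcal/mol for the 4-chlorophenyl member between B3LYP/def2-SVP and B3LYP-D3(BJ)/def2-SVP; the 4-chlorophenyl member's barrier less the (methoxycarbonyl)methyl member's makes a gap of +2.0 kcal/mol before the change and of +1.9 kcal/mol after, a move of 0.1 kcal/mol.

Over 312 counted pairs, made of 247 reactions of this class, the median size of a barrier's move is 7.7 kcal/mol, that of a gap's move 0.3 kcal/mol; 0.8 kcal/mol or less holds for eight of ten gaps; where the gap is called at B3LYP/def2-SVP, in 111 pairs, the order holds at B3LYP-D3(BJ)/def2-SVP in 79, turns in 5 and is too close to call in 27; this pair is one of those counted.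

Where a further pair of the class comes in, what the gap is at B3LYP/def2-SVP serves as the estimate at B3LYP-D3(BJ)/def2-SVP, and 0.8 kcal/mol is what eight of ten keep within; against a gap's 0.3 kcal/mol, a barrier's own median move is 7.7 kcal/mol: twice as much or more; these numbers leave aside how near either level comes to the truth.

This pair's gap moves by 0.1 kcal/mol, within the 0.8 kcal/mol that eight of ten keep; and the order stands: the lower barrier is the (methoxycarbonyl)methyl member's at B3LYP/def2-SVP and at B3LYP-D3(BJ)/def2-SVP.

How often such an estimate holds was counted on some computed cases of the class; for further cases it may hold less often.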